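`O=[C:1]1NC[CH2:6][NH:8]1`

Question: how high is the barrier, and what does the transition state look like, when H6 moves from C6 to the neighbouring N8 in the cyclic molecule `O=[C:1]1NC[CH2:6][NH:8]1`?

The forecaster could see the two drawn structures, the list of bonds that change, the level and the medium. It could see no energy, no length and no charge from the calculation. The drawn structures say this much. The ring holds the carbonyl carbon C1, flanked by two nitrogen atoms, and two methylene carbons that close the ring. C6 is one of these methylene carbons, and it is bonded directly to N8, which in turn is bonded to C1. In the step `O=[C:1]1NC[CH2:6][NH:8]1>>O=[C:1]1NC[CH-:6][NH2+:8]1` the bond C6-H6 breaks and the bond N8-H6 forms. The product `O=[C:1]1NC[CH-:6][NH2+:8]1` is drawn with a negative formal charge on C6 and a positive formal charge on N8. C6, N8 and H6 are the reacting atoms, so the transition state contains a ring of three atoms.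

From these structures the forecaster reasoned that the hydrogen would have to cross a tight triangle, roughly over the middle of the bond between carbon and nitrogen. It expected the breaking and the forming bond to lie at a poor angle to each other, and it expected the shared electron pair to overlap badly with both partners. On the product side, the forecaster judged that the negative carbon would find only some support from the adjacent nitrogen, since no carbonyl group is attached to it directly. The forecaster argued that N8 should be a poor base, since its lone pair was thought to be shared with the carbonyl group at C1. Both points should place the product high in energy, and the forecaster inferred that the transition state should therefore be late. It expected C6-H6 to be clearly stretched there, and it expected N8-H6 to stand close to its final length. For the barrier it guessed a value of the kind it associated with three-centre hydrogen migrations.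

Now the calculation, geometry before energy. In the starting ring it gives C6-H6 at 1.10 Å at the reactant end of the path, and in the product it gives N8-H6 at 1.03 Å at the product end of the path. Between these two lies a saddle point with a single imaginary frequency of 1390i cm-1, and it shows lengths of 1.11 Å for N8-H6 and 1.49 Å for C6-H6 at the transition state. As for the motion along that mode, C6-H6 makes up 76% of the stretching of the two forming and breaking bonds in the imaginary mode. As for the course of the path, along the path the bonds change in one stage.

How far the bonds have changed is a matter of bond orders, and a convention is needed: the bond orders are of Wiberg's kind, in the IAO basis and the charges are IAO charges, at B3LYP-D3(BJ)/def2-SVP. The saddle point has a bond order of 0.59 for N8-H6 at the transition state and a bond order of 0.28 for C6-H6. The neighbouring ring bond carries a bond order of 0.91 for C1-N8. On the whole, the two forming and breaking bonds have made 69% of their change in bond order on average. The charges tell where the electrons go. The calculation places -0.13 e on C6 at the reactant end of the path and 0.13 e on H6. At the saddle point it places -0.43 e on C6 at the transition state and 0.32 e on H6.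

The energies come next, again with a convention: unless something else is named, an energy here is an electronic energy at ωB97M-V/def2-TZVP on geometries from B3LYP-D3(BJ)/def2-SVP in the gas phase, and a barrier is counted from the minimum at the reactant end of the path. The calculation gives a reaction energy of 69.3 kcal/mol in electronic energy between the minima at the two ends of the path at ωB97M-V/def2-TZVP//B3LYP-D3(BJ)/def2-SVP in the gas phase. For the climb itself, the same saddle point gives a barrier in electronic energy above the minimum at the reactant end of the path in the gas phase of 89.2 kcal/mol at B3LYP-D3(BJ)/def2-SVP, 89.1 kcal/mol at M06-2X/def2-TZVP and 88.3 kcal/mol at ωB97M-V/def2-TZVP.

The verdicts remain, guess by guess. On the place of the saddle point along the path: the blind forecast that the transition state would be late holds: the saddle point is late. On the breaking bond: the blind forecast of 1.38 Å for C6-H6 at the transition state came out 0.11 Å too short, which counts as a hit. On the forming bond: the forecast of 1.28 Å for N8-H6 came out 0.17 Å too long. On the height of the climb: the blind forecast of 72.0 kcal/mol for the barrier in electronic energy above the minimum at the reactant end of the path at ωB97M-V/def2-TZVP//B3LYP-D3(BJ)/def2-SVP in the gas phase came out 16.3 kcal/mol too low.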